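Notes for later, one group changed. The methoxymethyl member as drawn: `COC[C:8](=[C:1]=[O:9])[C:2](C)=[O:3].C[C:10]#[CH:7]>>COC[c:8]1[c:1](=[O:9])[cH:7][c:10](C)[o:3][c:2]1C`. Here C8 carries the methoxymethyl group and sits between C1, the ketene carbon that also holds O9, and C2, the carbonyl carbon that holds O3 and a methyl group. Propyne brings C7, the terminal carbon with its hydrogen, and C10, which carries the methyl group. Two bonds form: C1-C7 and O3-C10. The product `COC[c:8]1[c:2](C)[o:3][c:10](C)[cH:7][c:1]1=[O:9]` has a six-membered ring. The ethyl member starts from `CC[C:8](=[C:1]=[O:9])[C:2](C)=[O:3]` and gives `CC[c:8]1[c:2](C)[o:3][c:10](C)[cH:7][c:1]1=[O:9]`; the ethyl group takes the place of the methoxymethyl group on C8, and everything else is drawn alike. C8 forms no new bond of its own, and the group on it stands one atom away from C1, one end of the forming C1-C7.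

What to look for from the structures alone? The forecaster reasoned that the ketene partner would be the electron-poor side and that propyne would supply the electrons. It reasoned that pulling density out of the heterodiene should lower the barrier a little. The forecaster judged that the ethyl group would push electrons in and that the ether oxygen would make the methoxymethyl group mildly withdrawing by comparison. The forecaster concluded that the methoxymethyl member would have the lower barrier and that the gap would be small.

What follows is electronic energy at ωB97M-V/def2-TZVP on geometries from B3LYP-D3(BJ)/def2-SVP in the gas phase wherever nothing else is named, with each barrier counted from the separated molecules. On the order of the two members: the blind forecast that the methoxymethyl member would have the lower barrier holds: the barrier in electronic energy above the separated molecules at ωB97M-V/def2-TZVP//B3LYP-D3(BJ)/def2-SVP in the gas phase for the ethyl member, 22.6 kcal/mol, is higher than that for the methoxymethyl member, 20.3 kcal/mol. The blind forecast of 1.2 kcal/mol for the gap by which the methoxymethyl member would lie below the other, both barriers taken in electronic energy above the separated molecules at ωB97M-V/def2-TZVP//B3LYP-D3(BJ)/def2-SVP in the gas phase, came out 1.1 kcal/mol too small, which counts as a hit. Across the pair, the barrier in electronic energy above the separated molecules at ωB97M-V/def2-TZVP//B3LYP-D3(BJ)/def2-SVP in the gas phase of the ethyl member lies 2.3 kcal/mol above that of the methoxymethyl member.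

Now the transition states, bond by bond. The bond orders are of Wiberg's kind, in the IAO basis, at B3LYP-D3(BJ)/def2-SVP. C1 is the atom of a forming bond that is joined to C8. The bond to ask about is C1-C7, then O3-C10. How do the two compare inside each member? At the transition state of the methoxymethyl member, C1-C7 is further along than O3-C10, and at the transition state of the ethyl member, O3-C10 is less advanced than C1-C7. Setting the members side by side, the two members are about the same in the O3-C10 distance, the C1-C7 distance, the mean share of their change in bond order that the two forming bonds have made and the synchronicity, all at the transition state. The transition state is early in both members.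

Where the step ends: the reaction energy in electronic energy between the separate, relaxed molecules of the two sides at ωB97M-V/def2-TZVP//B3LYP-D3(BJ)/def2-SVP in the gas phase for the methoxymethyl member, -59.2 kcal/mol, and that for the ethyl member, -59.6 kcal/mol, are about the same. Last look at the barriers: the barrier in electronic energy above the separated molecules at B3LYP-D3(BJ)/def2-SVP in the gas phase for the ethyl member, 16.0 kcal/mol, is higher than that for the methoxymethyl member, 13.4 kcal/mol.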